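The bonds to account for all lie in one ring, and no new bond has to be made between atoms that start out unconnected. In the reactant `C[C@H:9]1[C:2](=O)[O:5][CH2:4][CH:8]=[C:1]1Cl` the ring holds six atoms: C9, C2, O5, C4, C8 and C1. A chlorine stands on C1, a methyl group on C9 and a carbonyl oxygen on C2. Two ring bonds have to go: C9-C2 breaks and C4-O5 breaks. Of the remaining ring bonds, C9-C1 rises to a double bond, C8-C4 rises to a double bond and O5-C2 rises to a double bond, while C1-C8 drops to a single bond. The four carbons C9, C1, C8 and C4 end up as the diene `C=C/C(Cl)=C/C`, and C2 leaves with O5 and the carbonyl oxygen as `O=C=O`. As drawn, from left to right, this step is a retro-hetero-Diels-Alder loss of carbon dioxide from a 3,6-dihydro-2-pyranone to a diene.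

The saddle point and the minima on both sides were optimised at B3LYP-D3(BJ)/def2-SVP, and every other level named below is a single point on those geometries. Two questions are open. How high does this saddle point lie above the ring, and how far does that number differ from level to level? The level is B3LYP-D3(BJ)/def2-SVP in the gas phase and the energies are given in electronic energy, unless something else is named; a barrier is counted from the reactant at its lowest located minimum. For this saddle point the calculation finds a barrier in electronic energy above the reactant at its lowest located minimum at B3LYP-D3(BJ)/def2-SVP in the gas phase that comes to 37.4 kcal/mol. The first single point yields a barrier in electronic energy above the reactant at its lowest located minimum at B3LYP/6-31G(d)//B3LYP-D3(BJ)/def2-SVP in the gas phase that comes to 38.3 kcal/mol. The second yields a barrier in electronic energy above the reactant at its lowest located minimum at B3LYP-D3(BJ)/def2-TZVP//B3LYP-D3(BJ)/def2-SVP in the gas phase that comes to 35.3 kcal/mol. The third gives a barrier in electronic energy above the reactant at its lowest located minimum at ωB97X-D/6-311+G(d,p)//B3LYP-D3(BJ)/def2-SVP in the gas phase that comes to 41.8 kcal/mol.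

Now the two sides of the step, the ring against the diene with its departing partner. The reference value is a reaction energy in electronic energy between the separate, relaxed molecules of the two sides at B3LYP-D3(BJ)/def2-SVP in the gas phase that comes to -0.9 kcal/mol. Then comes a reaction energy in electronic energy between the separate, relaxed molecules of the two sides at B3LYP/6-31G(d)//B3LYP-D3(BJ)/def2-SVP in the gas phase that comes to -4.2 kcal/mol. The list continues with a reaction energy in electronic energy between the separate, relaxed molecules of the two sides at B3LYP-D3(BJ)/def2-TZVP//B3LYP-D3(BJ)/def2-SVP in the gas phase that comes to -6.8 kcal/mol and ends with a reaction energy in electronic energy between the separate, relaxed molecules of the two sides at ωB97X-D/6-311+G(d,p)//B3LYP-D3(BJ)/def2-SVP in the gas phase that comes to -2.1 kcal/mol.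

What separates each single point from the level of the geometry, for the climb to the saddle point? Taken in the same sequence, going from B3LYP-D3(BJ)/def2-SVP to B3LYP/6-31G(d)//B3LYP-D3(BJ)/def2-SVP, in electronic energy in the gas phase, moves the barrier, counted from the reactant at its lowest located minimum, by 0.9 kcal/mol, which counts as about the same. Next, going from B3LYP-D3(BJ)/def2-SVP to B3LYP-D3(BJ)/def2-TZVP//B3LYP-D3(BJ)/def2-SVP, in electronic energy in the gas phase, lowers the barrier, counted from the reactant at its lowest located minimum, by 2.1 kcal/mol. Finally, going from B3LYP-D3(BJ)/def2-SVP to ωB97X-D/6-311+G(d,p)//B3LYP-D3(BJ)/def2-SVP, in electronic energy in the gas phase, raises the barrier, counted from the reactant at its lowest located minimum, by 4.4 kcal/mol.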